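The question is how high the barrier of the reaction `CC(C)/[CH:6]=[S+:1]/[O-:2].FC(F)(F)[C:3]#[CH:4]>>CC(C)[C@H:6]1[S:1][O:2][CH:4]=[C:3]1C(F)(F)F` stands and what its transition state looks like.

The forecaster thought that C6 and O2 should act as the two ends of a three-atom unit with S1 in the middle. As drawn, from left to right, this step is a 1,3-dipolar cycloaddition of a sulfine (a thiocarbonyl oxide) to an alkyne. Partner A is `CC(C)/[CH:6]=[S+:1]/[O-:2]`, which bears S1, O2 and C6, and partner B is `[CH:4]#[C:3]C(F)(F)F`, which bears C3 and C4.

In the drawn structures C6 carries the isopropyl group and C3 carries the trifluoromethyl group, while C4 is the terminal carbon of the triple bond. The new bonds C6-C3 and O2-C4 close a five-membered ring of C6, S1, O2, C4 and C3, and C6-S1 drops to a single bond. The triple bond between C3 and C4 is drawn as a double bond in the product.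

The forecaster reasoned that the trifluoromethyl group would polarize partner B and make C4 its more electrophilic end. The forecaster judged O2 to be the most nucleophilic site of partner A, so the O2-C4 contact should run ahead of the C6-C3 contact. The forecaster assumed that the isopropyl group on C6 would also hold the carbon-carbon contact back. The forecaster guessed a shorter O2-C4 distance than C6-C3 distance at the transition state.

For the barrier, the forecaster reasoned that a sulfine should be a reactive partner and that the electron-poor alkyne would narrow the gap between the filled orbital of partner A and the empty orbital of partner B. Against this it expected a cost from the loss of the sulfine's conjugation. The forecaster inferred its barrier from these points. Both forming bonds should still be beyond their final lengths at the saddle point while the ring should already be recognizable, and the transition state should therefore lie central on the path.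

In the calculation the saddle point has a single imaginary frequency of 407i cm-1, and the path runs in one stage. Of the stretching of the two forming bonds in the imaginary mode, O2-C4 makes up 58%.

Take the carbon-carbon contact: the optimised structure has C6-C3 at 2.35 Å at the transition state. The forecast of 2.35 Å for C6-C3 is exactly the calculated value and counts as a hit.

The carbon-oxygen contact comes out with O2-C4 at 2.03 Å. The forecast of 2.15 Å for O2-C4 is 0.12 Å longer than the calculated value and counts as a hit.

In the finished ring the same two bonds measure C6-C3 at 1.52 Å at the product end of the path and O2-C4 at 1.34 Å.

How far have the bonds come at the saddle point? By bond order is meant the Wiberg bond order in the IAO basis, by charge the IAO charge, at B3LYP-D3(BJ)/def2-SVP. The new bonds carry a C6-C3 bond order of 0.28 at the transition state and an O2-C4 bond order of 0.35. The bonds already present in the partners carry a C6-S1 bond order of 1.40, a C3-C4 bond order of 2.47 and an S1-O2 bond order of 1.14. C6-C3 has made 27% of its change in bond order, and O2-C4 has made 30% of its change in bond order. On average the two forming bonds stand at 29% of their change in bond order, with a synchronicity of 0.96 at the transition state. O2-C4 and C6-C3 are about equally far along at the transition state. The blind forecast that the transition state would be central does not hold: the transition state is early.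

That leaves the energies. Barriers are counted from the complex of the two partners; unless something else is named they are given in electronic energy, in the gas phase, at ωB97M-V/def2-TZVP//B3LYP-D3(BJ)/def2-SVP. The cost of bending each partner into shape comes first: the electronic distortion energy of partner A at B3LYP-D3(BJ)/def2-SVP in the gas phase, 10.3 kcal/mol, and that of partner B, 10.7 kcal/mol, are about the same. The 10.3 kcal/mol of electronic energy to distort partner A, the 10.7 kcal/mol of electronic energy to distort partner B and the electronic interaction energy of -16.0 kcal/mol between them add up to the barrier of 5.0 kcal/mol in electronic energy above the separated molecules at B3LYP-D3(BJ)/def2-SVP in the gas phase.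

The step as a whole has a reaction energy in electronic energy between the minima at the two ends of the path at ωB97M-V/def2-TZVP//B3LYP-D3(BJ)/def2-SVP in the gas phase that comes to -56.0 kcal/mol.

For the climb itself, the answer to the question is a barrier in electronic energy above the complex of the two partners at ωB97M-V/def2-TZVP//B3LYP-D3(BJ)/def2-SVP in the gas phase that comes to 21.5 kcal/mol. The blind forecast of 20.0 kcal/mol for the barrier in electronic energy above the complex of the two partners at ωB97M-V/def2-TZVP//B3LYP-D3(BJ)/def2-SVP in the gas phase lies 1.5 kcal/mol under the calculated value and counts as a hit.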